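The forecaster thought of a concerted dipolar cycloaddition the moment it saw these two molecules. Partner A is `C/[CH:4]=[S+:7]/[O-:3]`, which bears O3, C4 and S7, and partner B is `[CH:9]#[C:5]OC`, which bears C5 and C9. Read the drawn structures with me. Partner A has the chain C4, S7, O3, with a formal positive charge on S7 and a formal negative charge on O3. Partner B carries a methoxy group on C5 and a hydrogen on C9. What has to happen? C4-C5 and O3-C9 form, so a five-membered ring closes through O3, S7, C4, C5 and C9. C4-S7 drops to a single bond, and the triple bond between C5 and C9 is drawn as a double bond in the product.

Now put yourself in the forecaster's place. It reasoned that C4 would be the electrophilic end of partner A. It thought that the methoxy group would make C5 the electron-poor end of partner B and C9 the electron-rich end. So which ends meet? The forecaster judged this pairing mismatched. It reasoned that an electrophilic carbon would face an electrophilic carbon and that a nucleophilic oxygen would face a nucleophilic carbon. The forecaster concluded that charge could drive such a pairing only weakly, so it expected a fairly synchronous transition state lying about midway along the path.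

And the barrier? The forecaster reasoned that the mismatch would push it above that of the opposite orientation. It also thought that the linear alkyne carbons would have to bend toward the ring. It expected partner A to give up stabilisation on becoming a cyclic sulfenate ester. It expected the methoxy group to keep the alkyne reasonably reactive. From these considerations it guessed a value for the barrier above the complex of the two partners.

What about the forming bonds? The forecaster expected both in the range of a concerted cycloaddition. It expected the carbon-oxygen bond to be a little shorter because C9 would carry the largest orbital amplitude of partner B and pair well with the oxygen lone pair, though it was probably mistaken about that pairing, since the large amplitude on C9 is in the filled HOMO and a lone pair needs an empty orbital.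

Now to the calculation. What follows is electronic energy with zero-point energy at ωB97M-V/def2-TZVP on geometries from B3LYP-D3(BJ)/def2-SVP in the gas phase wherever nothing else is named, with each barrier counted from the complex of the two partners. Start at the saddle point, which carries a single imaginary frequency of 448i cm-1. How high does it stand? You arrive at a 25.4 kcal/mol barrier in electronic energy with zero-point energy above the complex of the two partners at ωB97M-V/def2-TZVP//B3LYP-D3(BJ)/def2-SVP in the gas phase. The blind forecast of 20.0 kcal/mol for the barrier in electronic energy with zero-point energy above the complex of the two partners at ωB97M-V/def2-TZVP//B3LYP-D3(BJ)/def2-SVP in the gas phase was 5.4 kcal/mol too low. Across the whole step, ring closure comes with a -48.4 kcal/mol reaction energy in electronic energy with zero-point energy between the minima at the two ends of the path at ωB97M-V/def2-TZVP//B3LYP-D3(BJ)/def2-SVP in the gas phase.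

What does each partner pay for its distortion? The electronic distortion energy of partner A at B3LYP-D3(BJ)/def2-SVP in the gas phase, 11.2 kcal/mol, and that of partner B, 11.1 kcal/mol, are about the same. Beside these costs stands an electronic interaction energy of -11.4 kcal/mol between the two distorted partners at the transition state at B3LYP-D3(BJ)/def2-SVP in the gas phase. Which frontier orbital pairing lies closer? The gap from the HOMO of partner B to the LUMO of partner A at B3LYP-D3(BJ)/def2-SVP, 4.6 eV, is smaller than the gap from the HOMO of partner A to the LUMO of partner B at B3LYP-D3(BJ)/def2-SVP, 8.1 eV.

Turn now to the geometry of the ring being closed. The optimised structure shows C4-C5 measuring 2.19 Å at the transition state. The forecast of 2.30 Å for C4-C5 was 0.11 Å too long, which counts as a hit. For the other forming bond, you find O3-C9 measuring 2.22 Å. The forecast of 2.15 Å for O3-C9 was 0.07 Å too short, which counts as a hit.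

How far have the bonds come? Bond orders are Wiberg bond orders in the IAO basis and charges are IAO charges, at B3LYP-D3(BJ)/def2-SVP. The bond order of C4-C5 at the transition state, 0.34, and that of O3-C9, 0.29, are about the same. The three remaining bonds of the list show a C4-S7 bond order of 1.34 at the transition state, a C5-C9 bond order of 2.38 and an S7-O3 bond order of 1.18. In terms of progress, C4-C5 has made 34% of its change in bond order, and O3-C9 has made 26% of its change in bond order. On average the two forming bonds stand at 30% of their change in bond order, with a synchronicity of 0.86 at the transition state. The blind forecast that the transition state would be central does not hold: the saddle point is early.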